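`O=[S:3]1(=O)[CH2:9][CH:4]=[C:5](c2c(F)c(F)c(F)c(F)c2F)[CH2:2]1>>O=[S:3]=O.Fc1c(F)c(F)c([C:5]([CH:4]=[CH2:9])=[CH2:2])c(F)c1F`

`O=[S:3]1(=O)[CH2:9][CH:4]=[CH:5][CH2:2]1>>O=[S:3]=O.[CH2:9]=[CH:4][CH:5]=[CH2:2]`

One class holds both reactions shown: taken from left to right as drawn, either one is a cheletropic loss of sulfur dioxide from a 3-sulfolene to a diene.

Both reactions start from the same kind of ring and cut it at the same two places. On the left-hand side of each stands one molecule, a five-membered ring of four carbons and one sulfur: S3 carries two oxygens and is bonded to C2 and C9, and a double bond joins C4 and C5. On the right-hand side of each stand two molecules, sulfur dioxide and an open four-carbon chain running C9, C4, C5, C2.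

Two bonds break, C9-S3 and C2-S3, and that puts S3 and its two oxygens in a molecule of their own. In the chain, C9-C4 rises to a double bond and C5-C2 rises to a double bond, while C4-C5 drops to a single bond. No pair of atoms that is unbonded on the left-hand side is bonded on the right-hand side.

The one group that changes sits on C5. In the pentafluorophenyl member, C5 carries a benzene ring with five fluorines; in the hydrogen member, it carries a hydrogen. On both sides the group is on an atom whose bonds change. On the left-hand side, C2 stands between C5 and S3. On the right-hand side, C5 is an inner carbon of the diene, bonded to C4 and C2.

For both members the reaction energy is taken between the separate, relaxed molecules of the two sides, right-hand side less left-hand side; the structures of reactants and products were optimised once, at B3LYP-D3(BJ)/def2-SVP, and both levels use them; two reaction energies within 1.0 kcal/mol of each other are too close to call; otherwise the more negative one is named as the lower; neither the kind of energy nor the medium changes: each number is an electronic reaction energy in the gas phase.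

The pentafluorophenyl member has a reaction energy of 2.1 kcal/mol at B3LYP/def2-SVP, the hydrogen member one of -0.5 kcal/mol: the hydrogen member is lower in reaction energy by 2.6 kcal/mol.

Taken at B3LYP-D3(BJ)/def2-SVP, the reaction energy is 8.2 kcal/mol in the pentafluorophenyl member's case and 6.0 kcal/mol in the hydrogen member's: a difference of 2.2 kcal/mol, and the hydrogen member lies lower.

On paper, the hydrogen member's reaction forwards and the pentafluorophenyl member's backwards add up to an exchange, whose energy is the hydrogen member's reaction energy less the pentafluorophenyl member's.

As the level changes, the pentafluorophenyl member's reaction energy shifts by +6.1 kcal/mol, the hydrogen member's by +6.5 kcal/mol: the difference goes from -2.6 kcal/mol to -2.2 kcal/mol, a change of 0.4 kcal/mol.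

Within the class (397 counted pairs from 293 reactions), the median sizes are 7.8 kcal/mol for the shift of a reaction energy and 0.3 kcal/mol for the change of a difference; in eight pairs out of ten the change stays at 0.9 kcal/mol or less; a lower member is named at B3LYP/def2-SVP in 300 pairs; at B3LYP-D3(BJ)/def2-SVP that member stays lower in 284, gives way in none, and the call is too close in 16; this pair is part of that count.

In the case of one more pair from this class, no correction is applied: the difference at B3LYP/def2-SVP is taken over at B3LYP-D3(BJ)/def2-SVP, and eight times out of ten that misses by 0.9 kcal/mol or less; of the 300 ranked pairs the ranking survives in 284; single reaction energies are shifted at least twice as much, 7.8 kcal/mol against 0.3 kcal/mol in the median; the counts compare one setting with the other and give no verdict on either level.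

This pair: a change of 0.4 kcal/mol in the difference, within the 0.9 kcal/mol that covers eight pairs in ten; at B3LYP/def2-SVP as at B3LYP-D3(BJ)/def2-SVP, the lower reaction energy belongs to the hydrogen member.

How often such an estimate holds was counted on some computed cases of the class; for further cases it may hold less often.

B3LYP-D3(BJ)/def2-SVP puts the reaction energies too low: on the same geometries ωB97M-V/def2-TZVP gives +17.0 kcal/mol for the pentafluorophenyl member and +16.6 kcal/mol for the hydrogen member. By those values the two reaction energies are too close to rank.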